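What happens when the nitrile oxide and the alkene of `CC(=O)[C:2]#[N+:7][O-:6].CCC[CH:5]=[CH2:4]>>CCC[C@H:5]1[O:6][N:7]=[C:2](C(C)=O)[CH2:4]1` meet, and how high is the barrier of this step?

The ring of atoms in which the bonds change runs through C2, N7, O6, C5 and C4: five atoms at the saddle point. One partner supplies three of them as the chain C2, N7, O6. C2 carries the acetyl group and is triple-bonded to N7, N7 bears a formal positive charge, and O6 bears a formal negative charge. The other partner supplies two atoms: C4, the methylene end of the double bond, and C5, the carbon that carries the propyl chain and one hydrogen.

The chain has two ends, C2 and O6, and the double bond has two ends, C4 and C5, so two new bonds close a ring. The labels of the product give the pairing: C2-C4 forms and O6-C5 forms, in the same step. Two bonds form and none breaks, so this is a cycloaddition, and every atom of both partners stands in the product. C2-N7 drops to a double bond, and C4-C5 drops to a single bond. N7-O6 is drawn as a single bond on both sides of the arrow.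

C2 has two neighbours in the nitrile oxide, the acetyl carbon and N7, and three in the product, with C4 as the new one. O6 has one neighbour in the nitrile oxide, N7, and two in the product, with C5 as the new one. The acetyl group stays on C2, and its carbonyl group is absent from the bonds that change. C4 ends as a ring methylene between C2 and C5. C5 has four different substituents in the product and is drawn with one configuration. The drawn product bears no formal charges.

Each number in a solvent rests on single points at the gas-phase geometries, in electronic energy at B3LYP-D3(BJ)/def2-SVP, and is set against the gas phase; the barrier is counted from the complex of the two partners; up to 0.5 kcal/mol counts as about the same. For the saddle point of this ring closure the calculation gives a barrier of 10.5 kcal/mol in the gas phase. The conductor-like model raises the barrier by 0.2 kcal/mol in acetonitrile and raises it by 0.1 kcal/mol in toluene: both count as about the same as in the gas phase. SMD raises the barrier by 0.2 kcal/mol in acetonitrile and raises it by 0.1 kcal/mol in toluene: both count as about the same as in the gas phase. The conductor-like model and SMD lie within 0.5 kcal/mol of each other in the barrier, for each solvent. By charge is meant the IAO charge. As drawn, the labelled atoms are C2, N7 and O6 of the nitrile oxide and C4 and C5 of the alkene, and at them C2-C4 and O6-C5 are the new bonds, C2-N7 drops to a double bond and C4-C5 drops to a single bond. Signs aside, the labelled atoms bear 0.19 e less charge at the transition state than at the reactant end of the path. Take 100 steps computed alike whose labelled atoms bear over 0.10 e less charge, signs aside, at the transition state: acetonitrile in the conductor-like model lowers the barrier in 31 of them, leaves it about the same in 36 and raises it in 33; this step is among the 36 with about the same barrier; in SMD acetonitrile leaves this step's barrier about the same.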